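Look at the groups on the reacting atoms in `CC1(O)[C:3](=O)[C:9]1(C)[N:6]=[O:7]>>C[C@]1(O)[C:3](=O)[N+:6]([O-:7])=[C:9]1C`: C3 is a carbonyl carbon, and C9, its neighbour in the ring, carries a methyl group and a nitroso group, in which N6 is double-bonded to O7. The steps classed with this one are steps that start from one molecule, taken from a public data set and computed anew; they share one pattern of bonds with it: a carbon-nitrogen bond forms, a carbon-carbon bond breaks, a carbon-nitrogen single bond becomes a double bond and a nitrogen-oxygen double bond becomes a single bond. The class takes in which changing bonds share an atom and leaves out all else in a structure; in size the members go up to 9 non-hydrogen atoms. What is the reactant, then? You are looking at a cyclopropanone, a three-membered carbon ring with a ketone in it. The third ring carbon, which has no label, is bonded to both C3 and C9 and bears a methyl group and a hydroxyl group. Which bonds change? Begin with the ring bond between the carbonyl carbon and the carbon that bears the nitroso group: C3-C9 breaks. The nitroso nitrogen takes its place in the ring: C3-N6 forms, and N6 now stands between C3 and C9. C9-N6 rises to a double bond, and N6-O7 drops to a single bond. What do you get? The product has a four-membered ring of three carbons and one nitrogen. In it, C3 bears N6 beside its carbonyl oxygen, N6 carries a formal positive charge, and O7 carries a formal negative charge. Both barriers are electronic energies in the gas phase, counted from the minimum at the reactant end of the path, on geometries from B3LYP-D3(BJ)/def2-SVP. 8.2 kcal/mol at B3LYP-D3(BJ)/def2-SVP, 9.8 kcal/mol at ωB97M-V/def2-TZVP: this step's barrier moves by +1.6 kcal/mol between the two. For that change the class's median is +4.0 kcal/mol over 33 steps computed alike; eight of ten lie between +2.6 kcal/mol and +5.7 kcal/mol; this step lies under the lower end of that span. What to allow for on a next step of this class computed alike: 1.7 kcal/mol around the barrier at B3LYP-D3(BJ)/def2-SVP with the class's median added, as in eight of ten or more of these steps. Left as it stands, this step's 8.2 kcal/mol at B3LYP-D3(BJ)/def2-SVP lies 1.6 kcal/mol from its barrier at ωB97M-V/def2-TZVP; adding the median gives 12.2 kcal/mol and leaves 2.4 kcal/mol: outside the allowance; on this step the median added makes the miss larger, not smaller. The 33 steps counted include this step.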